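What sits on the reacting atoms of `[CH:7]#[N+:6][CH2-:4].CCO[C:3]#[CH:5]>>CCO[C:3]1=[CH:5][CH:7]=[N:6][CH2:4]1`? In `[CH:7]#[N+:6][CH2-:4]`, C7 carries one hydrogen and is joined to N6 by a triple bond, N6 holds the formal positive charge, and C4 is a methylene end on N6 with the formal negative charge. In `CCO[C:3]#[CH:5]`, C3 bears the ethoxy group through its oxygen, and C5 is the terminal carbon with one hydrogen.

Which bonds have to form? C7-C5 and C4-C3 are the two new bonds, so a five-membered ring closes in `CCO[C:3]1=[CH:5][CH:7]=[N:6][CH2:4]1`. C5-C3 is a triple bond in the alkyne and a double bond in the ring, C7-N6 likewise goes from a triple to a double bond, and the ethoxy group stays on C3. The step drawn here, read from left to right, is a 1,3-dipolar cycloaddition of a nitrile ylide to an alkyne.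

Where does the geometry come from? The saddle point and the minima on both sides were optimised at B3LYP-D3(BJ)/def2-SVP in gas phase, and every other level here is a single point on those geometries. How high is the barrier at each level, and how far does the number differ from level to level? Throughout, unless something else is named, an energy here is an electronic energy at B3LYP-D3(BJ)/def2-SVP in the gas phase and a barrier is counted from the separated molecules.

What does leaving the geometry's own level do to the barrier? An exchange of the basis set alone comes first: with B3LYP-D3(BJ)/def2-SVP as the reference, B3LYP-D3(BJ)/6-31G(d)//B3LYP-D3(BJ)/def2-SVP gives a barrier, counted from the separated molecules, that is 1.7 kcal/mol lower, in electronic energy in the gas phase. Next stands a level with another functional and another basis set: with B3LYP-D3(BJ)/def2-SVP as the reference, M06-2X/6-311+G(d,p)//B3LYP-D3(BJ)/def2-SVP gives a barrier, counted from the separated molecules, that is 1.1 kcal/mol higher, in electronic energy in the gas phase. A third functional then enters on the geometry's own basis set: with B3LYP-D3(BJ)/def2-SVP as the reference, ωB97X-D/def2-SVP//B3LYP-D3(BJ)/def2-SVP gives a barrier, counted from the separated molecules, that is 2.3 kcal/mol higher, in electronic energy in the gas phase. That same functional also takes a different basis set: with B3LYP-D3(BJ)/def2-SVP as the reference, ωB97X-D/def2-TZVP//B3LYP-D3(BJ)/def2-SVP gives a barrier, counted from the separated molecules, that is 3.7 kcal/mol higher, in electronic energy in the gas phase.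

What, then, are the barriers themselves? Keeping the structures of the saddle point and of the minima on both sides as B3LYP-D3(BJ)/def2-SVP gave them, the barrier in electronic energy above the separated molecules in the gas phase is 7.3 kcal/mol at B3LYP-D3(BJ)/def2-SVP, 5.6 kcal/mol at B3LYP-D3(BJ)/6-31G(d), 8.4 kcal/mol at M06-2X/6-311+G(d,p), 9.6 kcal/mol at ωB97X-D/def2-SVP and 11.0 kcal/mol at ωB97X-D/def2-TZVP.

And what separates the two ends of the step, the separated reactants and the finished ring? The calculation has a -103.1 kcal/mol reaction energy in electronic energy between the separate, relaxed molecules of the two sides at B3LYP-D3(BJ)/def2-SVP in the gas phase. With the basis set exchanged, the value is a -107.4 kcal/mol reaction energy in electronic energy between the separate, relaxed molecules of the two sides at B3LYP-D3(BJ)/6-31G(d)//B3LYP-D3(BJ)/def2-SVP in the gas phase. The next level in the order brings a -103.7 kcal/mol reaction energy in electronic energy between the separate, relaxed molecules of the two sides at M06-2X/6-311+G(d,p)//B3LYP-D3(BJ)/def2-SVP in the gas phase. For the third functional, the two basis sets bring a -110.8 kcal/mol reaction energy in electronic energy between the separate, relaxed molecules of the two sides at ωB97X-D/def2-SVP//B3LYP-D3(BJ)/def2-SVP in the gas phase and a -106.0 kcal/mol reaction energy in electronic energy between the separate, relaxed molecules of the two sides at ωB97X-D/def2-TZVP//B3LYP-D3(BJ)/def2-SVP in the gas phase.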